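`CC(C)(C)[CH:8]=[C:6]=O.FC(F)(F)C=[C:2]=[O:5]`

Which bonds among C8, C6, C2 and O5 have to be made and broken in `CC(C)(C)[CH:8]=[C:6]=O.FC(F)(F)C=[C:2]=[O:5]>>CC(C)(C)[C@H:8]1[C:6](=O)[O:5]/[C:2]1=C/C(F)(F)F`?

As drawn, from left to right, this step is a [2+2] cycloaddition of two ketenes to a 4-alkylidene beta-lactone (the diketene type).

What are the two molecules? The left-hand one, `CC(C)(C)[CH:8]=[C:6]=O`, is a ketene. Its C6 carries two double bonds, one to an unlabelled oxygen and one to C8, and C8 bears one hydrogen and a tert-butyl group. The right-hand one, `[O:5]=[C:2]=CC(F)(F)F`, is also a ketene, with its labels placed differently. Here O5 is the oxygen, doubly bonded to C2, and C2 is doubly bonded to an unlabelled carbon that bears one hydrogen and a trifluoromethyl group.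

Which part of each molecule reacts? In the tert-butyl ketene it is the carbon-carbon double bond C8-C6; the unlabelled oxygen on C6 gains no new bond. In the trifluoromethyl ketene it is the carbon-oxygen double bond C2-O5; the carbon-carbon double bond at C2 stays as it is drawn.

Which bonds are new, and which are changed? C8-C2 forms and joins the hydrogen-bearing end of the tert-butyl ketene to the carbon that carries O5. C6-O5 forms between the other carbon of the reacting double bond and the oxygen of the trifluoromethyl ketene. C8-C6 drops to a single bond, and C2-O5 drops to a single bond. Neither pair of atoms comes apart.

What is new in the product, `CC(C)(C)[C@H:8]1[C:6](=O)[O:5]/[C:2]1=C/C(F)(F)F`? It holds a four-membered ring of C8, C6, O5 and C2. C6 now bears the ring oxygen O5 beside its carbonyl oxygen. C2 now bears O5 and C8, with a double bond outside the ring to the carbon carrying the trifluoromethyl group. C8 now bears four different groups and is a stereocentre.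

Counted from the separated molecules; in this class two molecules meet at the saddle point; all at B3LYP-D3(BJ)/def2-SVP, geometries and harmonic frequencies too, as ideal gases at 298.15 K and 1 atm each. From electronic to Gibbs free energy a barrier adds three changes: zero-point energy, thermal enthalpy, and entropy times minus the temperature. 8.7 kcal/mol in electronic energy, 24.1 kcal/mol in free energy: a correction of +15.4 kcal/mol. The entropy term alone comes to +14.4 kcal/mol: at the saddle point two molecules move as one unit, and free motion has turned into vibration. 272 reactions counted for the class: a median correction of +14.0 kcal/mol, four in five between +13.1 kcal/mol and +14.9 kcal/mol; here it lies over that range. A margin of 0.9 kcal/mol around the electronic barrier plus 14.0 kcal/mol took in at least four in five of these reactions: keep it for a further reaction. Here: 22.7 kcal/mol by the sum, 24.1 kcal/mol by the calculation: 1.4 kcal/mol apart, outside the margin.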